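`c1ccc(O[C:3](/[CH:5]=[CH:4]\[CH:2]=[CH2:6])=[CH2:7])cc1>>c1ccc(O[C:3]2=[CH:5][CH:4]=[CH:2][CH2:6][CH2:7]2)cc1`

`CCC(=O)[C:3](/[CH:5]=[CH:4]\[CH:2]=[CH2:6])=[CH2:7]>>CCC(=O)[C:3]1=[CH:5][CH:4]=[CH:2][CH2:6][CH2:7]1`

Taken from left to right as drawn, the one reaction is a 6 pi electrocyclic ring closure and so is the other.

The phenoxy member and the propanoyl member share one carbon skeleton, and the labels run alike in both. On the left-hand side of each stands an open chain of six carbons, read in the order C7, C3, C5, C4, C2, C6, with double bonds at C3-C7, C4-C5 and C6-C2. Both chain ends, C7 and C6, are methylene carbons. On the right-hand side of each, those six carbons make up a six-membered ring. The right-hand side has one bond that the left-hand side lacks: C6-C7 forms, and that closes the ring. No bond between these carbons is lost outright. C3-C7, C4-C5 and C6-C2 each drops to a single bond. C2-C4 rises to a double bond, and C5-C3 rises to a double bond.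

The one group that changes stands on C3. In the phenoxy member, C3 carries an oxygen bonded to a benzene ring. In the propanoyl member, C3 carries a carbonyl carbon bonded to an ethyl group. On both sides of each reaction the group sits on C3, an atom whose bonds change, and C3 is bonded to C7, one end of the new bond.

Two reaction energies within 1.0 kcal/mol of each other are too close to call; otherwise the more negative one is named as the lower; either member's reaction energy is a difference between the reactant and the product, each at its lowest located minimum: right-hand side less left-hand side; the reaction energies compared are electronic ones, for the gas phase; at neither level is a structure relaxed again: reactants and products stand as optimised at B3LYP-D3(BJ)/def2-SVP.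

Taken at M06-2X/def2-TZVP, the reaction energy is -20.2 kcal/mol in the phenoxy member's case and -23.6 kcal/mol in the propanoyl member's; the difference comes to 3.4 kcal/mol, and the lower value belongs to the propanoyl member.

At ωB97M-V/def2-TZVP the reaction energy of the phenoxy member is -21.7 kcal/mol and that of the propanoyl member -25.0 kcal/mol, so that the propanoyl member lies 3.3 kcal/mol lower.

The difference, the propanoyl member's reaction energy less the phenoxy member's, is what a formal exchange would cost or give: the propanoyl member's reaction forwards together with the phenoxy member's backwards.

On going from M06-2X/def2-TZVP to ωB97M-V/def2-TZVP the reaction energy of the phenoxy member shifts by -1.5 kcal/mol, the one of the propanoyl member by -1.4 kcal/mol; that takes the difference from -3.4 kcal/mol to -3.3 kcal/mol: a change of 0.1 kcal/mol.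

In this class, where 108 pairs of 88 reactions are counted, the median sizes are 1.6 kcal/mol for the shift of a reaction energy and 0.3 kcal/mol for the change of a difference; in eight pairs out of ten the change stays at 0.5 kcal/mol or less; of 57 pairs with a lower member at M06-2X/def2-TZVP, that member is still the lower at ωB97M-V/def2-TZVP in 46, the other one in none, and the call is too close in 11; this pair is part of that count.

If the pair is a new one of this class, no correction is applied: the difference at M06-2X/def2-TZVP is taken over at ωB97M-V/def2-TZVP, and eight times out of ten that misses by 0.5 kcal/mol or less; the ranking is kept in 46 of 57 ranked pairs; single reaction energies are shifted at least twice as much, 1.6 kcal/mol against 0.3 kcal/mol in the median; whether either level is right in itself, these counts do not say.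

In this pair the difference changes by 0.1 kcal/mol, within the rule's 0.5 kcal/mol; at M06-2X/def2-TZVP as at ωB97M-V/def2-TZVP, the lower reaction energy belongs to the propanoyl member.

How often such an estimate holds was counted on some computed cases of the class; for further cases it may hold less often.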